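In `COC(=O)[C:2]#[N+:9][S-:8].c1coc([C:6]#[N:1])n1>>COC(=O)[c:2]1[n:9][s:8][c:6](-c2ncco2)[n:1]1`, C2 bears the methyl ester group through the carbonyl carbon of that ester, and N9 stands between C2 and S8. On the other partner, C6 is attached to a ring carbon of an oxazole, the carbon that lies between the ring oxygen and the ring nitrogen. The step drawn here, read from left to right, is a 1,3-dipolar cycloaddition of a nitrile sulfide to a cyano group. The nitrile sulfide `COC(=O)[C:2]#[N+:9][S-:8]` is drawn with a triple bond C2-N9, a positive formal charge on N9 and a negative formal charge on S8. The cyano compound `[N:1]#[C:6]c1ncco1` is drawn with a triple bond N1-C6, and N1 is its terminal atom, with no substituent. Neither C2 nor C6 carries a hydrogen. Two bonds form: C2-N1 and S8-C6. The product `COC(=O)[c:2]1[n:9][s:8][c:6](-c2ncco2)[n:1]1` is a single molecule with no formal charges, and its new ring has five members. In that ring, N1 lies between C2 and C6, and S8 lies between N9 and C6. The triple bonds C2-N9 and N1-C6 of the left side are gone, and these atom pairs stand as ring bonds on the product side.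

By reaction energy is meant the difference between the separate, relaxed molecules of the two sides; all energies are electronic energies in the gas phase; both levels are run on one set of geometries, from B3LYP-D3(BJ)/def2-SVP. From B3LYP/def2-SVP to B3LYP-D3(BJ)/def2-SVP this step's reaction energy goes from -52.1 kcal/mol to -58.3 kcal/mol; the shift is -6.2 kcal/mol. For this class (68 counted steps), the same change of level shifts the reaction energy by -7.0 kcal/mol in the median, by -7.9 kcal/mol to -5.9 kcal/mol in eight of ten; this step, not one of those counted, lies inside that span. On a further step of the class, the reaction energy at B3LYP-D3(BJ)/def2-SVP is estimated as the one at B3LYP/def2-SVP less 7.0 kcal/mol, usually to within 1.1 kcal/mol, that span's farthest reach from its median; the margin tells how well the one level can stand in for the other in this class, not how accurate either is. For this step the rule yields -52.1 kcal/mol less 7.0 kcal/mol, that is -59.1 kcal/mol, against -58.3 kcal/mol at B3LYP-D3(BJ)/def2-SVP; the difference, 0.8 kcal/mol, is inside the margin; without the median shift the two values lie 6.2 kcal/mol apart.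

How often such an estimate holds was counted on some computed cases of the class; for further cases it may hold less often.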